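The starting triene is `C=C/[C:3](c1ncco1)=[CH:1]\[CH:9]=[CH:8]/[CH3:4]`. C3 carries two groups, an oxazole ring and a vinyl group, and it is double-bonded to C1. C1 is joined to C9, C9 is double-bonded to C8, and C8 bears the methyl carbon C4, which holds H4. The labels of the second path, `c1coc(/[C:3]([CH:7]=[CH2:10])=[CH:1]/[CH:9]=[CH:8]\[CH3:4])n1`, name the vinyl group as well: C7 is attached to C3, and C10 stands at its end.

Where can H4 go? Both paths take it off C4, and in both H4-C4 breaks. The one-five hydrogen shift runs as `C=C/[C:3](c1ncco1)=[CH:1]\[CH:9]=[CH:8]/[CH3:4]>>C=C[C@H:3](c1ncco1)/[CH:1]=[CH:9]\[CH:8]=[CH2:4]`. Here H4-C3 forms, C1-C3 drops to a single bond, C9-C1 rises to a double bond, C8-C9 drops to a single bond and C4-C8 rises to a double bond. The one-seven hydrogen shift runs as `c1coc(/[C:3]([CH:7]=[CH2:10])=[CH:1]/[CH:9]=[CH:8]\[CH3:4])n1>>c1coc([C:3](=[CH:7]/[CH3:10])/[CH:1]=[CH:9]\[CH:8]=[CH2:4])n1`. Here H4-C10 forms, the same four changes occur along the chain, C3-C7 rises to a double bond and C7-C10 drops to a single bond.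

Which path should have the lower barrier? The forecaster expected that the one-seven shift would be the easier one. The forecaster reasoned that the triene could twist into a helix for the long shift without trouble. It reasoned that the larger ring would let the carbon-hydrogen bonds being made and broken be longer and more relaxed. The forecaster argued that the one-five shift would have to build its new bond at C3 next to the oxazole ring and the vinyl group. That shift would also cut both groups out of conjugation with the remaining diene. The one-seven shift should keep the oxazole ring attached to a conjugated triene along the whole path. The forecaster judged that the one-seven shift would have the lower barrier by a margin that could be given as a figure.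

For the energies, here the level is ωB97M-V/def2-TZVP//B3LYP-D3(BJ)/def2-SVP in the gas phase, energies are told in electronic energy and a barrier is measured from the reactant at its lowest located minimum, save where something else is named. On the two barriers, the blind forecast that the one-seven hydrogen shift to EZ-alkenes path would have the lower barrier holds: the barrier in electronic energy above the reactant at its lowest located minimum at ωB97M-V/def2-TZVP//B3LYP-D3(BJ)/def2-SVP in the gas phase on the one-seven hydrogen shift to EZ-alkenes path, 26.8 kcal/mol, is lower than that on the one-five hydrogen shift to Z-alkene path, 41.3 kcal/mol. The size of the gap comes next: the blind forecast of 10.0 kcal/mol for the gap by which the one-seven hydrogen shift to EZ-alkenes path would lie below the other, both barriers taken in electronic energy above the reactant at its lowest located minimum at ωB97M-V/def2-TZVP//B3LYP-D3(BJ)/def2-SVP in the gas phase, came out 4.5 kcal/mol too small.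

What does the calculation say of the two paths side by side? The one-seven hydrogen shift to EZ-alkenes path is favoured over the one-five hydrogen shift to Z-alkene path, of the paths computed, and the barrier in electronic energy above the reactant at its lowest located minimum at ωB97M-V/def2-TZVP//B3LYP-D3(BJ)/def2-SVP in the gas phase of the one-five hydrogen shift to Z-alkene path lies 14.5 kcal/mol above that of the one-seven hydrogen shift to EZ-alkenes path.

How do the transition states compare in their bonds? By bond order is meant the Wiberg bond order in the IAO basis, at B3LYP-D3(BJ)/def2-SVP. H4-C3 has covered 49% of the way to its product bond order at the transition state of the one-five hydrogen shift to Z-alkene path. H4-C10 has covered 49% of the way to its product bond order at the transition state of the one-seven hydrogen shift to EZ-alkenes path. On the same saddle point, H4-C4 and H4-C10 are about equally far along at the transition state of the one-seven hydrogen shift to EZ-alkenes path. The transition state is central in both paths, and the two paths are about the same in the mean share of their change in bond order that the two forming and breaking bonds have made, the share of its change in bond order that H4-C4 has made and the synchronicity, all at the transition state.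

What, then, differs at the ends of the paths? The two products differ at C3. In `[CH2:4]=[CH:8]/[CH:9]=[CH:1]\[C@H:3](C=C)c1ncco1` C3 has four single bonds, one of them to the former H4. In `[CH2:4]=[CH:8]/[CH:9]=[CH:1]\[C:3](=[CH:7]/[CH3:10])c1ncco1` C3 is double-bonded to C7, and the former H4 sits on C10. For these two products, the reaction energy in electronic energy between the reactant and the product, each at its lowest located minimum at ωB97M-V/def2-TZVP//B3LYP-D3(BJ)/def2-SVP in the gas phase on the one-seven hydrogen shift to EZ-alkenes path, -1.0 kcal/mol, is lower than that on the one-five hydrogen shift to Z-alkene path, 7.4 kcal/mol.

Beside these energies stands the geometry calculation, where the barrier in electronic energy above the reactant at its lowest located minimum at B3LYP-D3(BJ)/def2-SVP in the gas phase on the one-five hydrogen shift to Z-alkene path, 41.5 kcal/mol, is higher than that on the one-seven hydrogen shift to EZ-alkenes path, 22.1 kcal/mol.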